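What sits on the reacting atoms? The reaction as drawn is `CO[C:4]1=[C:8](C)[C@@H:2]2[C:10](=O)[O:7][C@H:3]1[CH:11]=[CH:5]2>>O=[C:10]=[O:7].CO[c:4]1[cH:3][cH:11][cH:5][cH:2][c:8]1C`. C2 carries the carbonyl carbon C10 and C3 carries the ring oxygen O7, and C10 and O7 are bonded to each other. Those two atoms form a bridge across the carbocycle. The methoxy group stands on C4, next to C3, and the methyl group stands on C8, next to C2. Neither group sits on a bond that breaks.

Which bonds must go? C2-C10 breaks and C3-O7 breaks. C10 and O7 leave as `O=C=O`, and the ring becomes `COc1ccccc1C`.

The step drawn here, read from left to right, is a retro-Diels-Alder loss of carbon dioxide from the bicyclic adduct of a 2-pyrone and an alkyne.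

What would one expect from these structures? The forecaster pictured one pericyclic transition state for the loss of the bridge. It reasoned that the methoxy group and the methyl group should help by donating into the forming ring. The forecaster assumed that gentle heating should suffice to expel the bridge. The forecaster reasoned that the forming aromatic ring and the very stable carbon dioxide should outweigh the loss of two single bonds.

How high is the barrier? Barriers are counted from the reactant at its lowest located minimum; unless something else is named they are given in electronic energy, in the gas phase, at ωB97M-V/def2-TZVP//B3LYP-D3(BJ)/def2-SVP. The calculation finds a 19.5 kcal/mol barrier in electronic energy above the reactant at its lowest located minimum at ωB97M-V/def2-TZVP//B3LYP-D3(BJ)/def2-SVP in the gas phase. The blind forecast of 27.0 kcal/mol for the barrier in electronic energy above the reactant at its lowest located minimum at ωB97M-V/def2-TZVP//B3LYP-D3(BJ)/def2-SVP in the gas phase was 7.5 kcal/mol too high.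

What becomes of that barrier when the bare electronic energy is replaced by the other kinds of energy? Zero-point energy is the energy of vibration that every molecule retains in its lowest vibrational state. With that term the saddle point stands at a 17.4 kcal/mol barrier in electronic energy with zero-point energy above the reactant at its lowest located minimum at ωB97M-V/def2-TZVP//B3LYP-D3(BJ)/def2-SVP in the gas phase. Enthalpy comes next, as a 17.7 kcal/mol barrier in enthalpy above the reactant at its lowest located minimum at ωB97M-V/def2-TZVP//B3LYP-D3(BJ)/def2-SVP in the gas phase. The step then shows a 16.8 kcal/mol barrier in free energy (harmonic, 1 atm) above the reactant at its lowest located minimum at ωB97M-V/def2-TZVP//B3LYP-D3(BJ)/def2-SVP in the gas phase. Treating the low modes separately yields a 17.0 kcal/mol barrier in free energy (low modes after Grimme, 1 atm) above the reactant at its lowest located minimum at ωB97M-V/def2-TZVP//B3LYP-D3(BJ)/def2-SVP in the gas phase. The remaining choice is the standard state, which brings a 16.8 kcal/mol barrier in free energy (harmonic, 1 M) above the reactant at its lowest located minimum at ωB97M-V/def2-TZVP//B3LYP-D3(BJ)/def2-SVP in the gas phase and a 17.0 kcal/mol barrier in free energy (low modes after Grimme, 1 M) above the reactant at its lowest located minimum at ωB97M-V/def2-TZVP//B3LYP-D3(BJ)/def2-SVP in the gas phase.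

From where is the barrier counted? The path can also be read from its own first point, which gives a 19.0 kcal/mol barrier in electronic energy above the minimum at the reactant end of the path at ωB97M-V/def2-TZVP//B3LYP-D3(BJ)/def2-SVP in the gas phase.

Where does the step lead?

The step has a reaction energy of -50.4 kcal/mol in electronic energy between the minima at the two ends of the path at ωB97M-V/def2-TZVP//B3LYP-D3(BJ)/def2-SVP in the gas phase.

The same path shows a reaction energy of -56.0 kcal/mol in electronic energy between the minima at the two ends of the path at B3LYP-D3(BJ)/def2-SVP in the gas phase.

The two sides show a reaction energy of -46.5 kcal/mol in electronic energy between the separate, relaxed molecules of the two sides at ωB97M-V/def2-TZVP//B3LYP-D3(BJ)/def2-SVP in the gas phase.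

The blind forecast of -42.0 kcal/mol for the reaction energy in electronic energy between the separate, relaxed molecules of the two sides at ωB97M-V/def2-TZVP//B3LYP-D3(BJ)/def2-SVP in the gas phase was 4.5 kcal/mol too high.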